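How far has the forming bond of this step come at its saddle point, and where does that place the step among others of its class?

The reactant `CCOc1cc[c:6]([N:5]=[N+:2]=[N-:1])[n:4]c1` carries two groups on a pyridine ring. On C6 sits the azide chain, bound through N5 and running on through N2 to the terminal N1. Directly beside C6 in the ring stands the ring nitrogen N4, which bears no substituent. The other neighbour of C6 in the ring is a carbon bearing hydrogen. The ethoxy group sits on the ring carbon para to C6, and one ring carbon bearing hydrogen separates that carbon from N4. The ethoxy group therefore stands on none of the reacting atoms, and its ring carbon is bonded to none of them. The remaining three ring carbons each carry a hydrogen. In the azide chain as drawn, N2 has a formal positive charge, N1 a formal negative charge and N5 none. C6-N5 is drawn as a single bond, and N2-N1 as a double bond.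

The product is `CCOc1cc[c:6]2[n:5][n:2][n:1][n:4]2c1`. It is bicyclic: a five-membered ring shares an edge with a six-membered ring. Its drawing has no formal charges, and it holds the same atoms as the reactant.

As drawn, from left to right, this step is an azide-tetrazole ring closure.

One new bond appears in the step: N4-N1 forms, joining the terminal atom of the azide chain to the ring nitrogen. As drawn, no bond breaks and no atom leaves. The chain closes on to the ring nitrogen, so C6, N5, N2, N1 and N4 make up the new ring, and C6 and N4 are the two atoms that both rings share. N4 goes from two bonded neighbours to three, and N1 goes from one bonded neighbour to two. C6-N5 and N2-N1 end as bonds inside the new ring. The ethoxy group and the ring hydrogens pass through the step as drawn in the reactant.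

Counted from the minimum at the reactant end of the path, the energies are electronic, at B3LYP-D3(BJ)/def2-SVP in the gas phase; how far a bond has come is measured by the share made of its change in Wiberg bond order from end to end of the path. The barrier comes to 20.9 kcal/mol, the reaction energy to +1.0 kcal/mol. The saddle point has N4-N1 at 1.97 Å (bond order 0.46). The forming bond has come 37% of its way at the saddle point; the 382 steps of its class computed alike show a median of 36%, eight of ten between 23% and 39%: this step lies inside that span. Halved at the median of their reaction energies, +0.9 kcal/mol, these steps show a median of 25% at the saddle points of the half with the lower reaction energies and of 38% in the other half: in this class the bonds have come less far at the saddle points of the steps with the lower reaction energies; this step is of the half with the higher reaction energies. Its class beside two others computed alike, in the order of their median reaction energies; each gives that median and the median of how far the bonds have come at the saddle points: 46 steps of the kind a 1,3-dipolar cycloaddition of a nitrile ylide to an alkyne: -91.5 kcal/mol, 16%; 162 steps of the kind a [3,3]-sigmatropic rearrangement of an allylic cyanate or thiocyanate to an isocyanate or isothiocyanate: -29.8 kcal/mol, 38%; this step's own class, 382 steps: +0.9 kcal/mol, 36%. With the geometries unchanged, a better level, ωB97M-V/def2-TZVP, gives this step a reaction energy of -5.2 kcal/mol. In electronic energy the step is therefore downhill, not uphill. At ωB97M-V/def2-TZVP the median reaction energy for this step's class would be about -5 kcal/mol in place of +0.9 kcal/mol, so over half of the steps counted for it are downhill, not uphill.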